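`CO[C:1]1=[C:6](C)[CH2:4][S:5](=O)(=O)[CH2:3]1>>CO[C:1]([C:6](C)=[CH2:4])=[CH2:3].O=[S:5]=O`

`CC(=O)OC[C:1]1=[C:6](C)[CH2:4][S:5](=O)(=O)[CH2:3]1>>CC(=O)OC[C:1]([C:6](C)=[CH2:4])=[CH2:3].O=[S:5]=O`

Taken from left to right as drawn, the one reaction is a cheletropic loss of sulfur dioxide from a 3-sulfolene to a diene and so is the other.

Both reactions share one drawn frame. In the methoxy member and in the acetoxymethyl member alike, the left-hand side is a single molecule: a five-membered ring of four carbon atoms and one sulfur atom, with two oxygen atoms on the sulfur. The right-hand side holds two molecules in each case, an open-chain diene and sulfur dioxide. The same bonds change in both members. C4-S5 breaks and C3-S5 breaks, and S5 stands with its two oxygen atoms as a separate molecule on the right-hand side. C4-C6 rises to a double bond, C1-C3 rises to a double bond, and C6-C1 drops to a single bond. One group differs, and it stands on C1, an atom of both C1-C3 and C6-C1 and the neighbour of C3, which loses its bond to S5. In the methoxy member, C1 carries an oxygen atom that bears a methyl group. In the acetoxymethyl member, C1 carries a methylene carbon, and the acetate oxygen stands one atom beyond it. On the right-hand side each group is still on C1, now a diene carbon double-bonded to C3.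

The reaction energies compared are electronic ones, from the single level B3LYP-D3(BJ)/def2-SVP; in the solvent model no structure is relaxed again: reactants and products stand as optimised in the gas phase; reaction energies are ranked with their signs, the more negative being the lower, and not ranked at 1.0 kcal/mol or less apart; one definition serves both members: right-hand side less left-hand side, taken between the separate, relaxed molecules of the two sides.

Taken in the gas phase, the reaction energy is 5.0 kcal/mol in the methoxy member's case and 11.6 kcal/mol in the acetoxymethyl member's: the methoxy member is lower in reaction energy by 6.6 kcal/mol.

The reaction energies in a conductor-like polarizable continuum model of acetonitrile are 8.5 kcal/mol (the methoxy member) and 14.0 kcal/mol (the acetoxymethyl member), so that the methoxy member lies 5.5 kcal/mol lower.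

The difference, the acetoxymethyl member's reaction energy less the methoxy member's, is itself a reaction energy: that of a formal exchange, the acetoxymethyl member's reaction run forwards and the methoxy member's run backwards.

The methoxy member's reaction energy shifts by +3.5 kcal/mol between the gas phase and the conductor-like model of acetonitrile; the acetoxymethyl member's shifts by +2.4 kcal/mol; the difference between the two changes by 1.1 kcal/mol, from +6.6 kcal/mol to +5.5 kcal/mol.

The count for this class covers 365 pairs built from 285 reactions: one reaction energy shifts by 3.2 kcal/mol and a pair's difference by 0.5 kcal/mol (median sizes); in eight pairs out of ten the difference changes by 0.9 kcal/mol at most; 269 pairs can be ranked in the gas phase, and in the conductor-like model of acetonitrile the ranking is unchanged in 258, reversed in none and lost, as too close, in 11; this pair is part of that count.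

Looking ahead to the next pair of this class, take the difference in the conductor-like model of acetonitrile to be its value in the gas phase: within 0.9 kcal/mol of that value eight times out of ten; the ranking is kept in 258 of 269 ranked pairs; single reaction energies are shifted at least twice as much, 3.2 kcal/mol against 0.5 kcal/mol in the median; what is measured is the change of medium, not the error of the continuum model.

Held against that rule, this pair's difference changes by 1.1 kcal/mol, outside the rule's 0.9 kcal/mol; and the methoxy member keeps the lower reaction energy from the gas phase to the conductor-like model of acetonitrile.

How often such an estimate holds was counted on some computed cases of the class; for further cases it may hold less often.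

Oxidised sulfur needs a larger basis than def2-SVP. The gas-phase reaction energies are better taken from ωB97M-V/def2-TZVP, which on the same geometries gives +14.5 kcal/mol for the methoxy member and +19.4 kcal/mol for the acetoxymethyl member.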